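`Br[C:7]#[N+:1][O-:8].C[C:6](C)=[CH:5]c1ccc(Br)cc1`

The forecaster thought at once of the three atoms C7, N1 and O8 and of the carbon-carbon double bond in the other molecule. The reaction as drawn is `Br[C:7]#[N+:1][O-:8].C[C:6](C)=[CH:5]c1ccc(Br)cc1>>C[C:6]1(C)[O:8][N:1]=[C:7](Br)[C@H:5]1c1ccc(Br)cc1`. The step drawn here, read from left to right, is a 1,3-dipolar cycloaddition of a nitrile oxide to an alkene. Partner A is `[O-:8][N+:1]#[C:7]Br`, which bears N1, C7 and O8, and partner B is `C[C:6](C)=[CH:5]c1ccc(Br)cc1`, which bears C5 and C6.

As drawn, partner A has C7 bonded to a bromine and triple-bonded to N1, which bears the positive formal charge, and O8 bears the negative one. Partner B carries two methyl groups on C6, and on C5 a hydrogen and a phenyl ring with a bromine of its own opposite the point of attachment. Two bonds form, C7-C5 and O8-C6, and a ring of five atoms closes: O8, N1, C7, C5 and C6. C5-C6 drops to a single bond, C7-N1 is drawn double in the product, and both formal charges are gone. C7 keeps its bromine.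

The forecaster reasoned that the two methyl groups on C6 would get in the way of O8, and that the aryl group on C5 would make that carbon the electronically preferred site. It expected a short C7-C5 distance at the transition state, and it expected a much longer O8-C6 distance. The forecaster argued that the bromine on C7 should help the interaction with the double bond, while the methyl groups should raise the cost. The forecaster guessed a barrier from that balance. The forecaster concluded that both forming bonds would still be long relative to their final values. The forecaster inferred that the transition state would be early.

Now the calculated path. The path has a single stage, and its transition state shows a single imaginary frequency of 381i cm-1. In that mode, C7-C5 makes up 65% of the stretching of the two forming bonds in the imaginary mode, and O8-C6 makes up 35% of the stretching of the two forming bonds in the imaginary mode.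

How far apart do the reacting ends stand at this point? The optimised structure has a C7-C5 distance of 2.27 Å at the transition state. The forecast of 2.15 Å for C7-C5 came out 0.12 Å too short, which counts as a hit. The oxygen end shows an O8-C6 distance of 2.43 Å. The forecast of 2.50 Å for O8-C6 came out 0.07 Å too long, which counts as a hit. The finished ring has a C7-C5 distance of 1.51 Å at the product end of the path and an O8-C6 distance of 1.47 Å.

How much bonding do these distances carry? The bond orders are of Wiberg's kind, in the IAO basis and the charges are IAO charges, at B3LYP-D3(BJ)/def2-SVP. The two new contacts have a C7-C5 bond order of 0.25 at the transition state and an O8-C6 bond order of 0.17. The bonds inherited from the partners show a C7-N1 bond order of 2.08, a C5-C6 bond order of 1.57 and an O8-N1 bond order of 1.39. Set against the two ends of the path, C7-C5 has made 25% of its change in bond order, and O8-C6 has made 19% of its change in bond order. The two forming bonds have made 22% of their change in bond order on average. The blind forecast that the transition state would be early holds: the transition state is early.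

Charge passes between the partners as well. Partner A has taken up 0.10 e of charge at the transition state, and partner B has given up 0.10 e of charge at the transition state. At the carbon end of the dipole, the path opens with a charge of -0.17 e on C7 at the reactant end of the path and arrives at a charge of -0.12 e on C7 at the transition state. The oxygen end starts with a charge of -0.37 e on O8 at the reactant end of the path and arrives at a charge of -0.34 e on O8 at the transition state.

What remains is the energy of the step. Energies are given in electronic energy at ωB97M-V/def2-TZVP//B3LYP-D3(BJ)/def2-SVP in the gas phase and a barrier is counted from the separated molecules, unless something else is named. The step as a whole comes with a reaction energy of -60.3 kcal/mol in electronic energy between the separate, relaxed molecules of the two sides at ωB97M-V/def2-TZVP//B3LYP-D3(BJ)/def2-SVP in the gas phase. What does reaching the transition state cost each partner? The electronic distortion energy of partner B at B3LYP-D3(BJ)/def2-SVP in the gas phase, 4.5 kcal/mol, is smaller than that of partner A, 16.2 kcal/mol. Against this stands an electronic interaction energy of -16.3 kcal/mol between the two distorted partners at the transition state at B3LYP-D3(BJ)/def2-SVP in the gas phase. The 16.2 kcal/mol of electronic energy to distort partner A, the 4.5 kcal/mol of electronic energy to distort partner B and the electronic interaction energy of -16.3 kcal/mol between them add up to the barrier of 4.4 kcal/mol in electronic energy above the separated molecules at B3LYP-D3(BJ)/def2-SVP in the gas phase. Last comes a barrier that comes to 9.4 kcal/mol in electronic energy above the separated molecules at ωB97M-V/def2-TZVP//B3LYP-D3(BJ)/def2-SVP in the gas phase. The blind forecast of 15.0 kcal/mol for the barrier in electronic energy above the separated molecules at ωB97M-V/def2-TZVP//B3LYP-D3(BJ)/def2-SVP in the gas phase came out 5.6 kcal/mol too high.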